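I start with the drawing: `N#C[CH2:3][C:7]1([N+:4](=[O:9])[O-:5])CCC1>>N#C[CH:3]=[C:7]1CCC1.[N:4](=[O:9])[OH:5]`. C7 bears the nitro group and belongs to the ring. The ring has four members. C3 is bonded to C7 and carries the cyano group and H3. O5 is one of the nitro oxygens.

The step drawn here, read from left to right, is a five-centre loss of nitrous acid from a nitroalkane.

Now the bonds. H3-O5 forms. H3-C3 breaks. C7-N4 breaks. C3-C7 rises to a double bond.

I have questions, and I take them in turn. How long are the three forming and breaking bonds at the saddle point? How far has each one come? Does the hydrogen move alone in the imaginary mode, or does the nitrogen move with it? Where does the saddle point lie between the two ends? How high is it?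

By bond order is meant the Wiberg bond order in the IAO basis, by charge the IAO charge, at B3LYP-D3(BJ)/def2-SVP.

I begin with the reactant, which has H3-C3 at 1.10 Å at the reactant end of the path and C7-N4 at 1.53 Å. The optimised saddle point has lengths of 1.21 Å for H3-O5 and 1.43 Å for H3-C3 and 2.11 Å for C7-N4 at the transition state.

Next I take the hydrogen transfer. Along the path H3-C3 and H3-O5 change together. H3-O5 has covered 57% of the way to its product bond order at the transition state, and H3-C3 has covered 61% of the way to its product bond order.

I turn to the bond to nitrogen: C7-N4 has covered 65% of the way to its product bond order. The three forming and breaking bonds have made 61% of their change in bond order on average, with a synchronicity of 0.97 at the transition state. I can place the point now: the saddle point is late. I can also settle the shape: the path runs in one stage.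

What moves at the saddle point? The calculation finds a single imaginary frequency of 1386i cm-1. Of the stretching of the three forming and breaking bonds in the imaginary mode, H3-C3 makes up 53%. Of the stretching of the three forming and breaking bonds in the imaginary mode, C7-N4 makes up 0%.

What charge does H3 carry on its way? I set 0.19 e on H3 at the reactant end of the path beside 0.30 e on H3 at the transition state.

Now the height. What follows is electronic energy with zero-point energy at ωB97M-V/def2-TZVP on geometries from B3LYP-D3(BJ)/def2-SVP in the gas phase, with each barrier counted from the minimum at the reactant end of the path, wherever nothing else is named. The climb comes out as a 38.4 kcal/mol barrier at ωB97M-V/def2-TZVP//B3LYP-D3(BJ)/def2-SVP in the gas phase, in electronic energy with zero-point energy, above the minimum at the reactant end of the path.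

Where does the step end? It closes with a 10.9 kcal/mol reaction energy at ωB97M-V/def2-TZVP//B3LYP-D3(BJ)/def2-SVP in the gas phase, in electronic energy with zero-point energy, between the minima at the two ends of the path.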